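I start with what the forecaster had in front of it. It could see the two structures, the bonds that change, the level and the medium. It could see no energy, no distance and no bond order from the calculation. I take the same seat and read the drawing.

The reaction as drawn is `C[C@H]1[C@@H:6]([CH3:3])[C@H:5]1[CH3:2]>>C[C@@H]([CH2:6][CH3:3])[CH:5]=[CH2:2]`.

I read the left side. It is a three-membered carbon ring, and each ring carbon carries one methyl group. C5 and C6 are two of the ring carbons. C2 is the methyl carbon on C5, and C3 is the methyl carbon on C6. Now the right side. The ring is gone. C5-C6 breaks. C2-H2 breaks and C3-H2 forms, so H2 travels from one methyl carbon to the other. C3-H3 breaks and C6-H3 forms, so H3 moves from C3 onto its neighbour C6. C3 gives one hydrogen and takes one, so it ends as a methyl carbon. C6 ends as a methylene carbon. C2-C5 rises to a double bond, and that makes the vinyl end of the product. Two bonds form and three break, all in the same step.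

Now the forecaster's reasoning. The forecaster reasoned that so many atoms reorganizing at once would make an awkward, orbitally poor arrangement. The forecaster concluded that this awkwardness would govern the barrier, and it guessed a figure from that. The forecaster reasoned that H3 would bridge two directly bonded carbons, and it expected the forming C6-H3 bond to be the more advanced one. The transfer of H2 would need C2 and C3 to approach each other around the opening ring. The forecaster expected the forming C3-H2 bond to be less developed, and it guessed a length for each. The forecaster pictured the ring bond largely stretched and the hydrogens roughly midway, and it expected a transition state sitting centrally between reactant and product.

I commit to an order of questions: the barrier, then the lengths, then how far the bonds have come.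

Now the calculation. One convention comes ahead of any energy: barriers are counted from the minimum at the reactant end of the path; unless something else is named they are given in electronic energy, in the gas phase, at ωB97M-V/def2-TZVP//B3LYP-D3(BJ)/def2-SVP. For this step the calculation gives a barrier in electronic energy above the minimum at the reactant end of the path at ωB97M-V/def2-TZVP//B3LYP-D3(BJ)/def2-SVP in the gas phase that comes to 93.6 kcal/mol. The blind forecast of 82.0 kcal/mol for the barrier in electronic energy above the minimum at the reactant end of the path at ωB97M-V/def2-TZVP//B3LYP-D3(BJ)/def2-SVP in the gas phase lies 11.6 kcal/mol under the calculated value. The far end of the path brings a -4.0 kcal/mol reaction energy in electronic energy between the minima at the two ends of the path at ωB97M-V/def2-TZVP//B3LYP-D3(BJ)/def2-SVP in the gas phase.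

Now the atoms. The reacting atoms form a ring of six atoms at the transition state. I begin with the bond that H2 must make. The path ends on a C3-H2 distance of 1.10 Å at the product end of the path, and the saddle point stands at a C3-H2 distance of 1.95 Å at the transition state. The forecast of 1.45 Å for C3-H2 is 0.50 Å shorter than the calculated value.

H3 is the second hydrogen. Its new bond to C6 comes with a C6-H3 distance of 1.10 Å at the product end of the path, and the saddle point carries a C6-H3 distance of 1.25 Å at the transition state. The forecast of 1.35 Å for C6-H3 is 0.10 Å longer than the calculated value and counts as a hit.

Three breaking bonds are left to read. The ring bond opens the path with a C5-C6 distance of 1.52 Å at the reactant end of the path, and the saddle point has a C5-C6 distance of 2.13 Å at the transition state. For H3 on C3 I read a C3-H3 distance of 1.10 Å at the reactant end of the path and then a C3-H3 distance of 1.42 Å at the transition state. For H2 on C2 I read a C2-H2 distance of 1.10 Å at the reactant end of the path and then a C2-H2 distance of 1.16 Å at the transition state.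

Distances need bond orders beside them, and one convention covers those and the charges: charges are IAO charges and bond orders are Wiberg bond orders in the IAO basis, at B3LYP-D3(BJ)/def2-SVP. I compare the two forming bonds: the bond order of C6-H3 at the transition state, 0.53, is larger than that of C3-H2, 0.14. I compare two of the breaking ones: the bond order of C5-C6 at the transition state, 0.36, is smaller than that of C2-H2, 0.81. The third joins in: the bond order of C5-C6 at the transition state, 0.36, and that of C3-H3, 0.37, are about the same. The vinyl end shows a C2-C5 bond order of 1.18 at the transition state.

I check the hydrogen on its short hop. The calculation has H3 with a charge of 0.13 e at the reactant end of the path, and then H3 with a charge of 0.24 e at the transition state. The carbon receiving it has C6 with a charge of -0.12 e at the reactant end of the path, and then C6 with a charge of -0.24 e at the transition state.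

How far has each bond come? C6-H3 has made 56% of its change in bond order, and C3-H2 has made 15% of its change in bond order. C5-C6 has made 62% of its change in bond order, and C3-H3 has made 61% of its change in bond order. C2-H2 has made 16% of its change in bond order. Along the path C2-H2 and C3-H2 change together. Along the path C6-H3 changes before C2-H2. Along the path the bonds change in one stage. On average the several forming and breaking bonds stand at 42% of their change in bond order at the transition state, with a synchronicity of 0.69 at the transition state.

That leaves the place of the saddle point between the two ends: the blind forecast that the transition state would be central holds: the saddle point is central.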